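I start with the drawing: `CC(=O)/[CH:5]=[CH:1]\[O:9][CH2:6]/[CH:7]=[CH:8]/C`. An acetyl group sits on C5. C5 is doubly bonded to C1, and C1 carries the ether oxygen O9. O9 is tied to the methylene carbon C6. C6 is attached to C7, C7 is doubly bonded to C8, and C8 bears a methyl group. I have an allyl vinyl ether, with a ketone at one end and a methyl at the other.

Now the product: `CC(=O)[C@@H:5]([C@H:8](C)[CH:7]=[CH2:6])[CH:1]=[O:9]`. C5 is joined to C8 there, and O9 has let go of C6. So C5-C8 forms and O9-C6 breaks. C1-O9 rises to a double bond and I read an aldehyde at C1. C6-C7 rises to a double bond, which gives a terminal vinyl group. C5-C1 drops to a single bond. C7-C8 drops to a single bond. C5 and C8 both become stereocentres.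

I count the reacting atoms: C5, C1, O9, C6, C7, C8. At the saddle point they form a ring of six atoms, and the optimised structure has it as a boat, with the acetyl carbonyl group s-trans to the reacting C5-C1 double bond. That saddle point and the minima on both sides were optimised at B3LYP-D3(BJ)/def2-SVP. Every other level is a single point on those geometries.

What do I want to know? How high is the barrier at the geometry's own level? What does each other level make of it? By how much does each differ from the starting level?

I fix the convention before any energy: barriers are counted from the reactant at its lowest located minimum; unless something else is named they are given in electronic energy, in the gas phase, at B3LYP-D3(BJ)/def2-SVP.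

For the step I find a barrier in electronic energy above the reactant at its lowest located minimum at B3LYP-D3(BJ)/def2-SVP in the gas phase that comes to 27.7 kcal/mol. On the same geometries the calculation gives a barrier in electronic energy above the reactant at its lowest located minimum at PBE0-D3(BJ)/def2-SVP//B3LYP-D3(BJ)/def2-SVP in the gas phase that comes to 32.0 kcal/mol. Next in line stands a barrier in electronic energy above the reactant at its lowest located minimum at PBE0-D3(BJ)/def2-TZVP//B3LYP-D3(BJ)/def2-SVP in the gas phase that comes to 30.9 kcal/mol. The fourth level yields a barrier in electronic energy above the reactant at its lowest located minimum at ωB97M-V/def2-TZVP//B3LYP-D3(BJ)/def2-SVP in the gas phase that comes to 34.1 kcal/mol.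

Now the reaction energies, same order. The geometry's own level has a reaction energy of -10.8 kcal/mol in electronic energy between the separate, relaxed molecules of the two sides at B3LYP-D3(BJ)/def2-SVP in the gas phase. Then comes a reaction energy of -11.9 kcal/mol in electronic energy between the separate, relaxed molecules of the two sides at PBE0-D3(BJ)/def2-SVP//B3LYP-D3(BJ)/def2-SVP in the gas phase. After that I note a reaction energy of -11.5 kcal/mol in electronic energy between the separate, relaxed molecules of the two sides at PBE0-D3(BJ)/def2-TZVP//B3LYP-D3(BJ)/def2-SVP in the gas phase. The final entry is a reaction energy of -13.8 kcal/mol in electronic energy between the separate, relaxed molecules of the two sides at ωB97M-V/def2-TZVP//B3LYP-D3(BJ)/def2-SVP in the gas phase.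

Now the shifts. In electronic energy in the gas phase, the change from B3LYP-D3(BJ)/def2-SVP to PBE0-D3(BJ)/def2-SVP//B3LYP-D3(BJ)/def2-SVP raises the barrier, counted from the reactant at its lowest located minimum, by 4.3 kcal/mol. In electronic energy in the gas phase, the change from B3LYP-D3(BJ)/def2-SVP to PBE0-D3(BJ)/def2-TZVP//B3LYP-D3(BJ)/def2-SVP raises the barrier, counted from the reactant at its lowest located minimum, by 3.2 kcal/mol. In electronic energy in the gas phase, the change from B3LYP-D3(BJ)/def2-SVP to ωB97M-V/def2-TZVP//B3LYP-D3(BJ)/def2-SVP raises the barrier, counted from the reactant at its lowest located minimum, by 6.3 kcal/mol.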